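The first thing the forecaster thought on seeing the structures was that one molecule should be highly reactive because it carried no stabilizing group. Written out with its labels, the step is `C/[N+:2]([CH2-:4])=[CH:5]\C.C/[CH:1]=[CH:7]\OC(F)(F)F>>C[N:2]1[CH2:4][C@H:7](OC(F)(F)F)[C@H:1](C)[C@H:5]1C`. As drawn, from left to right, this step is a 1,3-dipolar cycloaddition of an azomethine ylide to an alkene. Partner A is `[CH2-:4]/[N+:2](C)=[CH:5]/C`, which bears N2, C4 and C5, and partner B is `C/[CH:1]=[CH:7]\OC(F)(F)F`, which bears C1 and C7.

Start with what the drawing shows. Partner A has N2 at its centre. N2 carries a methyl group and is joined to C4, a methylene end, and to C5, which carries a methyl group. As drawn, C5-N2 is a double bond, N2 has the plus charge and C4 has the minus charge. Partner B is an alkene with a methyl group on C1 and a trifluoromethoxy group on C7. Two bonds form, C5-C1 and C4-C7, and the product is `C[C@H:1]1[C@@H:7](OC(F)(F)F)[CH2:4][N:2](C)[C@@H:5]1C`, a ring of five atoms made up of N2, C4, C7, C1 and C5. C1-C7 drops to a single bond, and so does C5-N2.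

The forecaster judged partner B to be roughly neutral electronically because the trifluoromethoxy group was only a weak donor through oxygen. It reasoned that the driving force should come mainly from the ylide. The forecaster concluded that the reactivity of the ylide should keep the barrier down. The forecaster expected the transition state to come early because the ylide was unstabilized and the step should be strongly exothermic. Both forming bonds would then still be long, and both molecules should be little changed. The forecaster reasoned that C4 and C7 should approach each other most closely since C4 carried no substituent and C7 only the oxygen group. The forecaster thought that C5-C1 should stay noticeably longer because the methyl groups on C5 and C1 would get in each other's way and because charge should gather slightly on the unsubstituted end.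

How far apart do the reacting carbons stand at the saddle point? The optimised structure has C5-C1 measuring 2.55 Å at the transition state. The forecast of 2.48 Å for C5-C1 was 0.07 Å too short, which counts as a hit. The opposite edge of the forming ring comes in with C4-C7 measuring 2.57 Å. The forecast of 2.22 Å for C4-C7 was 0.35 Å too short. Side by side, C5-C1 at the transition state, 2.55 Å, and C4-C7, 2.57 Å, are about the same. For scale, the path ends with C5-C1 measuring 1.56 Å at the product end of the path and C4-C7 measuring 1.55 Å.

Distances are one measure of how much bonding has happened, and electron sharing is another. Charges are IAO charges and bond orders are Wiberg bond orders in the IAO basis, at B3LYP-D3(BJ)/def2-SVP. The saddle point carries a C5-C1 bond order of 0.19 at the transition state and a C4-C7 bond order of 0.19. Among the bonds of the starting molecules, the same structure shows a C1-C7 bond order of 1.69, along with a C5-N2 bond order of 1.34 and a C4-N2 bond order of 1.34. In the calculation, at the transition state, C5-C1 and C4-C7 are about equally far along, with a synchronicity of 0.99 at the transition state. Overall, the two forming bonds have made 17% of their change in bond order on average at the transition state. The blind forecast that the transition state would be early holds: the saddle point is early.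

Which orbitals face each other as the partners meet? Partner A brings the HOMO of partner A at -3.9 eV at B3LYP-D3(BJ)/def2-SVP and the LUMO of partner A at 0.1 eV at B3LYP-D3(BJ)/def2-SVP. Partner B brings the HOMO of partner B at -7.0 eV at B3LYP-D3(BJ)/def2-SVP and the LUMO of partner B at 0.2 eV at B3LYP-D3(BJ)/def2-SVP. Pairing them across the two molecules, the gap from the HOMO of partner A to the LUMO of partner B at B3LYP-D3(BJ)/def2-SVP, 4.1 eV, is smaller than the gap from the HOMO of partner B to the LUMO of partner A at B3LYP-D3(BJ)/def2-SVP, 7.2 eV.

Now for the energies. What follows is enthalpy at ωB97M-V/def2-TZVP on geometries from B3LYP-D3(BJ)/def2-SVP in the gas phase, with each barrier counted from the separated molecules, wherever nothing else is named. Bending the two molecules into their saddle-point shapes has a price, and here the electronic distortion energy of partner B at B3LYP-D3(BJ)/def2-SVP in the gas phase, 4.5 kcal/mol, is larger than that of partner A, 3.3 kcal/mol. Set against that price stands an electronic interaction energy of -12.8 kcal/mol between the two distorted partners at the transition state at B3LYP-D3(BJ)/def2-SVP in the gas phase. For the whole step, the calculation gives a reaction energy of -75.0 kcal/mol at ωB97M-V/def2-TZVP//B3LYP-D3(BJ)/def2-SVP in the gas phase, in enthalpy, between the separate, relaxed molecules of the two sides. The climb itself comes to a 2.2 kcal/mol barrier at ωB97M-V/def2-TZVP//B3LYP-D3(BJ)/def2-SVP in the gas phase, in enthalpy, above the complex of the two partners. The same saddle point also carries a -1.4 kcal/mol barrier at ωB97M-V/def2-TZVP//B3LYP-D3(BJ)/def2-SVP in the gas phase, in enthalpy, above the separated molecules. The blind forecast of 13.0 kcal/mol for the barrier in enthalpy above the separated molecules at ωB97M-V/def2-TZVP//B3LYP-D3(BJ)/def2-SVP in the gas phase was 14.4 kcal/mol too high. The minus sign means that the saddle point lies below the separated molecules, which first bind to a complex 3.6 kcal/mol below them.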